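`C[C:8](/[CH:9]=[N:2]/c1ccoc1)=[N+:4]=[N-:6]`

Which bonds have to be made and broken at N2, N4, N6, C8 and C9 can be read off the drawing: `C[C:8](/[CH:9]=[N:2]/c1ccoc1)=[N+:4]=[N-:6]>>C[c:8]1[cH:9][n:2](-c2ccoc2)[n:6][n:4]1`. As drawn, from left to right, this step is a ring closure of an alpha-diazoimine to a 1,2,3-triazole. One bond has to be made: N2-N6, between the imine nitrogen and the end nitrogen of the diazo group. No bond between two atoms of the chain is broken outright; the other changes in the drawing are changes of bond type. The left-hand molecule is an open-chain compound with two nitrogen functions side by side: a diazo group, with its formal positive charge on N4 and its formal negative charge on N6, and an imine, with N2 double-bonded to C9. The right-hand molecule is a neutral triazole, a five-membered ring with three adjacent nitrogens. Closing N2-N6 joins the two ends of the chain, and the two formal charges of the diazo group are gone. With the ring written in localised double bonds, N2-C9 and C8-N4 drop to single bonds and C9-C8 rises to a double bond. N2 carries a furan ring, bonded through a carbon that is not next to the furan oxygen, and becomes the ring nitrogen bearing that substituent. C8 carries a methyl group, and C9 carries one hydrogen.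

The class is one in which one molecule becomes another; everything here is at B3LYP-D3(BJ)/def2-SVP in the gas phase, the geometries and harmonic frequencies too; the two reaction energies told here are taken between the minima at the two ends of the path, as the product side's energy less the reactant side's; free energies are for ideal gases at 298.15 K, each species at 1 atm; the entropy term of a correction is minus that temperature times the change of entropy, so a loss of entropy gives it a plus sign. This step's reaction energy: -19.5 kcal/mol in electronic energy, -16.0 kcal/mol in free energy; the correction is +3.5 kcal/mol. Zero-point energy and thermal enthalpy give +1.2 kcal/mol of the correction, the entropy term +2.3 kcal/mol. Over 676 computed steps of every class in which one molecule becomes another (up to 25 non-hydrogen atoms), +0.7 kcal/mol is the median correction, and from -1.7 kcal/mol to +3.7 kcal/mol lie four in five; without a class to go by, the rule by the count of molecules gives the estimate: the electronic reaction energy itself, with a margin of 3.7 kcal/mol. Taken by itself, this class has 39 counted steps with a median correction of +3.4 kcal/mol, and +2.9 kcal/mol to +3.9 kcal/mol holds four in five; the step told here stands inside that range. The reaction energy in free energy of a further step of this class is estimated as its electronic reaction energy plus 3.4 kcal/mol, the margin being 0.5 kcal/mol, and at least four in five of the counted corrections lie that near the median; a margin here is on the correction alone, not on the reaction energy's own accuracy. Here the rule by the count of molecules leaves -19.5 kcal/mol as it stands, and the calculation gives -16.0 kcal/mol: a gap of 3.5 kcal/mol, inside that rule's margin of 3.7 kcal/mol. With the class known, -19.5 kcal/mol plus 3.4 kcal/mol comes to -16.1 kcal/mol, which leaves 0.1 kcal/mol to the computed -16.0 kcal/mol, inside the class's margin of 0.5 kcal/mol; the nearer estimate is the class's.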